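As drawn, the nitrile sulfide `C#[N+][S-]` carries a hydrogen on its carbon, and its partner `CC(C)=CCC#N` is an alkene with two methyl groups on one end and a cyanomethyl group on the other. The second member has an ethyl group on that carbon, as in `CCC#[N+][S-]`, and the same alkene. The labelled scheme for the hydrogen member is `[CH:8]#[N+:3][S-:2].C[C:6](C)=[CH:5]CC#N>>C[C:6]1(C)[S:2][N:3]=[CH:8][C@H:5]1CC#N`. Two bonds form, C8-C5 and S2-C6. The product `C[C:6]1(C)[S:2][N:3]=[CH:8][C@H:5]1CC#N` has a five-membered ring. C5 carries the cyanomethyl group and C6 the two methyl groups. The group that varies sits directly on C8, one of the atoms that acquire a new bond.

What should a group in that position do to the barrier? The forecaster reasoned that an ethyl group on C8 would get in the way of the cyanomethyl group on C5 as the new bond develops, and that a hydrogen would bring no such penalty. It also argued that an alkyl group would push electron density into the dipole and weaken the interaction with the alkene. It thought that the ethyl group would steady the linear dipole as well, and that bending it would then need more energy. The forecaster concluded that neither effect would be large, that the hydrogen member would have the lower barrier, and that the gap could be given as a figure.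

The level is ωB97M-V/def2-TZVP//B3LYP-D3(BJ)/def2-SVP in the gas phase and the energies are given in electronic energy, unless something else is named; a barrier is counted from the separated molecules. The blind forecast that the hydrogen member would have the lower barrier holds: the barrier in electronic energy above the separated molecules at ωB97M-V/def2-TZVP//B3LYP-D3(BJ)/def2-SVP in the gas phase for the ethyl member, 11.6 kcal/mol, is higher than that for the hydrogen member, 9.8 kcal/mol. On the size of the gap, the blind forecast of 2.0 kcal/mol for the gap by which the hydrogen member would lie below the other, both barriers taken in electronic energy above the separated molecules at ωB97M-V/def2-TZVP//B3LYP-D3(BJ)/def2-SVP in the gas phase, came out 0.2 kcal/mol too large, which counts as a hit. Going from hydrogen to ethyl at C8, the barrier in electronic energy above the separated molecules at ωB97M-V/def2-TZVP//B3LYP-D3(BJ)/def2-SVP in the gas phase of the ethyl member lies 1.8 kcal/mol above that of the hydrogen member.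

Where in the transition state could such a gap be seen? The bond to inspect is the one that starts at the varied atom. The hydrogen member shows C8-C5 at 2.21 Å and S2-C6 at 2.86 Å at the transition state of the hydrogen member. The ethyl member shows C8-C5 at 2.23 Å and S2-C6 at 2.73 Å at the transition state of the ethyl member. Distances alone leave open how much bonding has taken place, and that needs a definition. Bond orders are Wiberg bond orders in the IAO basis, at B3LYP-D3(BJ)/def2-SVP. The two members are about the same in the C8-C5 distance, the share of its change in bond order that C8-C5 has made and the share of its change in bond order that S2-C6 has made, all at the transition state. Within the ethyl member, at the transition state of the ethyl member, C8-C5 and S2-C6 are about equally far along. How much of the path lies behind the saddle point? The transition state is early in both members.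

What of the products at the end of the step? The reaction energy in electronic energy between the separate, relaxed molecules of the two sides at ωB97M-V/def2-TZVP//B3LYP-D3(BJ)/def2-SVP in the gas phase for the ethyl member, -49.3 kcal/mol, is higher than that for the hydrogen member, -51.8 kcal/mol.

One distance remains to check, S2-C6 at the sulfur end of the dipole. S2-C6 at the transition state of the ethyl member, 2.73 Å, is shorter than that bond at the transition state of the hydrogen member, 2.86 Å. Does the barrier go along with this distance?

In this pair the lower barrier in electronic energy above the separated molecules at ωB97M-V/def2-TZVP//B3LYP-D3(BJ)/def2-SVP in the gas phase goes with the longer S2-C6 distance at the transition state.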